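What exactly do people mean by "the barrier" of a step like this one?

Let us begin with the drawing, because the word only has a meaning for a particular step. Take the step as drawn, `C[CH2:9][OH:6].COC[C:2](C1CCC1)=[O:4]>>C[CH:9]=[O:6].COC[C@H:2](C1CCC1)[OH:4]`. In the first molecule, C9 carries a methyl group, H9 and O6, and O6 carries H6. In the second, C2 is double-bonded to O4 and bears a methoxymethyl group and a cyclobutyl group.

The step drawn here, read from left to right, is an uncatalysed transfer of two hydrogens from an alcohol to a carbonyl group.

Reading the labels across the arrow, H9-C2 and H6-O4 form, while H9-C9 and O6-H6 break. C9-O6 rises to a double bond, and C2-O4 drops to a single bond.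

There is one saddle point to ask about. How high does it stand? Does that height change with the kind of energy quoted, or with the method? And where does the step end?

To answer, we need a convention: unless the sentence names something else, read every energy as electronic energy at ωB97M-V/def2-TZVP on geometries from B3LYP-D3(BJ)/def2-SVP in the gas phase and every barrier as measured from the separated molecules. On that footing, the step faces a barrier that comes to 26.7 kcal/mol in electronic energy above the separated molecules at ωB97M-V/def2-TZVP//B3LYP-D3(BJ)/def2-SVP in the gas phase.

Now go from one kind of energy to the next. Zero-point energy comes first, and with it the step has a barrier that comes to 24.1 kcal/mol in electronic energy with zero-point energy above the separated molecules at ωB97M-V/def2-TZVP//B3LYP-D3(BJ)/def2-SVP in the gas phase.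

The enthalpy of activation is the heat taken up at constant pressure in going from the starting molecules to the saddle point. For this step the calculation arrives at a barrier that comes to 23.2 kcal/mol in enthalpy above the separated molecules at ωB97M-V/def2-TZVP//B3LYP-D3(BJ)/def2-SVP in the gas phase.

Free energy follows, and there the step has a barrier that comes to 37.0 kcal/mol in free energy (harmonic, 1 atm) above the separated molecules at ωB97M-V/def2-TZVP//B3LYP-D3(BJ)/def2-SVP in the gas phase. A different treatment of the low modes leads to a barrier that comes to 37.3 kcal/mol in free energy (low modes after Grimme, 1 atm) above the separated molecules at ωB97M-V/def2-TZVP//B3LYP-D3(BJ)/def2-SVP in the gas phase. A change of standard state leads to a barrier that comes to 35.2 kcal/mol in free energy (harmonic, 1 M) above the separated molecules at ωB97M-V/def2-TZVP//B3LYP-D3(BJ)/def2-SVP in the gas phase, and the same change on the other treatment leads to a barrier that comes to 35.4 kcal/mol in free energy (low modes after Grimme, 1 M) above the separated molecules at ωB97M-V/def2-TZVP//B3LYP-D3(BJ)/def2-SVP in the gas phase.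

What happens if the method changes while the structures stay put? Level after level on the same structures (the saddle point and the minima on both sides, from B3LYP-D3(BJ)/def2-SVP), the barrier in electronic energy above the separated molecules in the gas phase reads 17.5 kcal/mol at B3LYP-D3(BJ)/def2-SVP, 21.0 kcal/mol at B3LYP-D3(BJ)/6-31G(d), 23.5 kcal/mol at B3LYP-D3(BJ)/def2-TZVP, 15.4 kcal/mol at PBE0-D3(BJ)/def2-SVP and 26.7 kcal/mol at ωB97M-V/def2-TZVP.

Keeping the functional and changing only the basis set, in electronic energy in the gas phase, the change from B3LYP-D3(BJ)/def2-SVP to B3LYP-D3(BJ)/6-31G(d)//B3LYP-D3(BJ)/def2-SVP raises the barrier, counted from the separated molecules, by 3.5 kcal/mol, and in electronic energy in the gas phase, the change from B3LYP-D3(BJ)/def2-SVP to B3LYP-D3(BJ)/def2-TZVP//B3LYP-D3(BJ)/def2-SVP raises the barrier, counted from the separated molecules, by 6.0 kcal/mol. Changing the functional, in electronic energy in the gas phase, the change from B3LYP-D3(BJ)/def2-SVP to PBE0-D3(BJ)/def2-SVP//B3LYP-D3(BJ)/def2-SVP lowers the barrier, counted from the separated molecules, by 2.1 kcal/mol.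

One more question remains: what does a surrounding continuum do to the barrier? For the first solvent, at B3LYP-D3(BJ)/def2-SVP, in electronic energy, a conductor-like polarizable continuum model of acetonitrile in place of the gas phase raises the barrier, counted from the separated molecules, by 2.7 kcal/mol, and at B3LYP-D3(BJ)/def2-SVP, in electronic energy, the SMD (solvation model based on density) continuum model of acetonitrile in place of the gas phase raises the barrier, counted from the separated molecules, by 2.2 kcal/mol. For the second, at B3LYP-D3(BJ)/def2-SVP, in electronic energy, a conductor-like polarizable continuum model of toluene in place of the gas phase raises the barrier, counted from the separated molecules, by 1.5 kcal/mol, and at B3LYP-D3(BJ)/def2-SVP, in electronic energy, the SMD (solvation model based on density) continuum model of toluene in place of the gas phase raises the barrier, counted from the separated molecules, by 1.5 kcal/mol.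

That leaves the end of the step. The path closes with a reaction energy that comes to 3.0 kcal/mol in electronic energy between the minima at the two ends of the path at B3LYP-D3(BJ)/def2-SVP in the gas phase. It also carries a reaction energy that comes to 1.8 kcal/mol in electronic energy between the minima at the two ends of the path at ωB97M-V/def2-TZVP//B3LYP-D3(BJ)/def2-SVP in the gas phase.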